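`[Pd:2](<-[P:1](c1c(-c2c(OC)cccc2OC)cccc1)(C1CCCCC1)C1CCCCC1)([Cl:6])[C@H:3]([CH2:4]c1nc(c2c(n1)n([C@@H]1O[C@H](CO)[C@@H](O)C1)cn2)N)C(OC)=O`

The organic partner is a deoxyadenosine carrying, on the purine carbon between the pyrimidine nitrogens, a side chain that runs through C4 to C3, where it sits on palladium and also holds a methyl ester: `[Pd:2](<-[P:1](c1c(-c2c(OC)cccc2OC)cccc1)(C1CCCCC1)C1CCCCC1)([Cl:6])[C@H:3]([CH2:4]c1nc(c2c(n1)n([C@@H]1O[C@H](CO)[C@@H](O)C1)cn2)N)C(OC)=O>>[PdH:2]<-1([Cl:6])(<-[CH:3](C(=O)OC)=[CH:4]1c1nc(N)c2c(n1)n([C@@H]1O[C@@H]([C@@H](O)C1)CO)cn2)<-[P:1](C1CCCCC1)(C1CCCCC1)c1c(-c2c(cccc2OC)OC)cccc1`.

The energies and structures come from a neural network potential named OrbMol v2. Take a moment over the metal first, as the rest of the note hangs on it. By the drawn bonds, Pd2 holds P1, Cl6 and C3. The ligands of Pd2 at the start include a dimethoxybiphenylyl dicyclohexylphosphine and chloride. On P1 the cyclohexyl rings sit beside the inner aryl ring, and the methoxy groups flank the link on the outer ring. The sugar, with its ring oxygen, hydroxyl and hydroxymethyl group, and the amino group on the purine all lie outside the named atoms, and you can set them aside for this walk.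

What happens here is the loss of a beta hydrogen from a palladium alkyl to the metal. Keep your eye on H4 as it passes from carbon to metal. In the drawing Pd2-H4 forms while C4-H4 breaks; C4 joins Pd2 as part of the bound alkene. C3 and C4 stay linked to each other throughout, the ester stays on C3, and the purine stays on C4. This is a single step of the cycle, from a complex treated as formed.

The drawing leaves some matters open. Does the metal reach H4 before the step begins? At the start H4 and C4 are held by Pd2 in an agostic contact, which the drawing leaves out. Where do the groups on Pd2 stand relative to each other? At the start C3 stands across Pd2 from P1, at the end the former H4 from Cl6; forms with the ligands rearranged were left out. Which way do the ester and the purine face in the alkene? The bound alkene ends with its two groups on opposite sides of the double bond.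

Now for the shape, starting with the travelling hydrogen. C4-H4 is 1.24 Å in the reactant form and 1.65 Å at the transition state. At the saddle point Pd2-H4 is 1.54 Å, in the product form 1.51 Å. The chain carbons come next. In the reactant form Pd2-C4 is 2.24 Å, at the transition state 2.23 Å, and Pd2-C3 runs from 2.05 Å in the reactant form to 2.16 Å at the transition state and to 2.32 Å in the product form. C3-C4 stands at 1.40 Å at the transition state, against 1.47 Å in the reactant form and 1.36 Å in the product form. The remaining ligands move as well. Pd2-P1 is 2.37 Å in the reactant form, 2.32 Å at the saddle and 2.27 Å in the product form; Pd2-Cl6 reads 2.38 Å at the saddle, against 2.34 Å in the reactant form and 2.42 Å in the product form.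

That leaves the energies, and a word on where they come from. OrbMol v2 approximates ωB97M-V/def2-TZVPD, and a small network taught at that level on similar steps corrected its electronic energies. Zero-point energy is not part of the electronic energies, and a hydrogen moves in this step. The scale is gas-phase electronic energy, from the first minimum. The step takes a climb of 1.7 kcal/mol to the saddle point. The barrier belongs to one initial conformer. The end lies 1.2 kcal/mol below the start. One barrier of the step, forward or back, lies near the method's error.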